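On the reacting atoms of `C=CC[N+:8](=[CH2:5])[O-:4].COC[C:3](C)=[CH2:7]>>C=CC[N:8]1[CH2:5][C@:3](C)(COC)[CH2:7][O:4]1`, C5 carries two hydrogens, N8 carries an allyl group and O4 carries the negative charge, while C3 bears a methyl and a methoxymethyl group and C7 is a bare methylene. As drawn, from left to right, this step is a 1,3-dipolar cycloaddition of a nitrone to an alkene. As drawn, C5-C3 and O4-C7 form, and a ring of five atoms closes through N8. C5-N8 and C3-C7 each drop to a single bond.

The forecaster reasoned that two hydrogens on C5 should make the nitrone comparatively reactive. The two substituents on C3 should weaken the forming C5-C3 bond and should push the barrier up. These hydrogens should also make the step more exothermic than for a nitrone substituted at carbon. The forecaster argued that two pi bonds traded for two sigma bonds should leave the reaction clearly downhill. The new quaternary carbon at C3 should temper that energy release slightly.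

The setting, unless another is named: electronic energy, ωB97M-V/def2-TZVP//B3LYP-D3(BJ)/def2-SVP, the gas phase, with a barrier measured from the separated molecules. The saddle point has a barrier that comes to 13.6 kcal/mol in electronic energy above the separated molecules at ωB97M-V/def2-TZVP//B3LYP-D3(BJ)/def2-SVP in the gas phase. The blind forecast of 18.0 kcal/mol for the barrier in electronic energy above the separated molecules at ωB97M-V/def2-TZVP//B3LYP-D3(BJ)/def2-SVP in the gas phase lies 4.4 kcal/mol over the calculated value. Next comes a barrier that comes to 15.2 kcal/mol in electronic energy with zero-point energy above the separated molecules at ωB97M-V/def2-TZVP//B3LYP-D3(BJ)/def2-SVP in the gas phase. Enthalpy gives a barrier that comes to 14.5 kcal/mol in enthalpy above the separated molecules at ωB97M-V/def2-TZVP//B3LYP-D3(BJ)/def2-SVP in the gas phase. Free energy brings a barrier that comes to 28.7 kcal/mol in free energy (harmonic, 1 atm) above the separated molecules at ωB97M-V/def2-TZVP//B3LYP-D3(BJ)/def2-SVP in the gas phase. The treatment of low modes after Grimme gives a barrier that comes to 29.2 kcal/mol in free energy (low modes after Grimme, 1 atm) above the separated molecules at ωB97M-V/def2-TZVP//B3LYP-D3(BJ)/def2-SVP in the gas phase. For a dissolved species, the standard state of a free energy is the fixed reference concentration at which that free energy is quoted. The harmonic treatment then gives a barrier that comes to 26.8 kcal/mol in free energy (harmonic, 1 M) above the separated molecules at ωB97M-V/def2-TZVP//B3LYP-D3(BJ)/def2-SVP in the gas phase. With low modes after Grimme, the same change of standard state gives a barrier that comes to 27.3 kcal/mol in free energy (low modes after Grimme, 1 M) above the separated molecules at ωB97M-V/def2-TZVP//B3LYP-D3(BJ)/def2-SVP in the gas phase.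

The count can also start from the complex that the two partners form. That zero yields a barrier that comes to 21.1 kcal/mol in electronic energy above the complex of the two partners at ωB97M-V/def2-TZVP//B3LYP-D3(BJ)/def2-SVP in the gas phase. In free energy, the same zero yields a barrier that comes to 23.4 kcal/mol in free energy (harmonic, 1 atm) above the complex of the two partners at ωB97M-V/def2-TZVP//B3LYP-D3(BJ)/def2-SVP in the gas phase.

On the energy of the whole step, the blind forecast of -27.0 kcal/mol for the reaction energy in electronic energy between the separate, relaxed molecules of the two sides at ωB97M-V/def2-TZVP//B3LYP-D3(BJ)/def2-SVP in the gas phase lies 7.3 kcal/mol over the calculated value. The step has a reaction energy that comes to -34.3 kcal/mol in electronic energy between the separate, relaxed molecules of the two sides at ωB97M-V/def2-TZVP//B3LYP-D3(BJ)/def2-SVP in the gas phase. The path has a reaction energy that comes to -26.9 kcal/mol in electronic energy between the minima at the two ends of the path at ωB97M-V/def2-TZVP//B3LYP-D3(BJ)/def2-SVP in the gas phase. The path also has a reaction energy that comes to -19.5 kcal/mol in electronic energy between the minima at the two ends of the path at B3LYP-D3(BJ)/def2-SVP in the gas phase.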